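The reaction as drawn is `COc1ccc([C:6]2=[C:10](Cl)[C:4](=[O:9])[C:1](=[O:7])[O:8]2)cc1>>COc1ccc([C:6]([C:10](Cl)=[C:4]=[O:9])=[O:8])cc1.[C-:1]#[O+:7]`. As drawn, from left to right, this step is a loss of carbon monoxide from a furan-2,3-dione to an alpha-oxoketene. On the left, C1 bears the carbonyl oxygen O7 and the ring oxygen O8, and with them forms a cyclic ester group. C4 is a ketone carbon with the carbonyl oxygen O9, bonded to C1 on one side and to C10 on the other. C10 bears a chlorine atom, and C6 bears a phenyl ring with a methoxy group in the para position. C10-C6 is the double bond of the ring, and O8 is bonded to C6 as well as to C1. The reactant holds one five-membered ring, of four carbons and one oxygen. The right side holds two molecules. One is the open-chain alpha-oxoketene: the methoxyphenyl ring stands on C6, now a ketone carbon, C10 with its chlorine links C6 to C4, and C4 with O9 ends the chain as the ketene group. The other is carbon monoxide, made up of C1 and O7, with a formal negative charge on C1 and a formal positive charge on O7. Two bonds of the reactant break, O8-C1 and C1-C4, and both of them end at C1. Breaking O8-C1 opens the ring at the ester oxygen, and breaking C1-C4 detaches C1 and O7 from the chain. No two atoms that are apart on the left are bonded on the right. O8-C6 rises to a double bond, and O8 is the ketone oxygen of the product. C4-C10 rises to a double bond. C10-C6 drops to a single bond. C1-O7 is drawn double on the left and triple on the right. The energies are electronic, in the gas phase; one set of geometries, optimised at B3LYP-D3(BJ)/def2-SVP, serves both levels; reaction energies are differences between the separate, relaxed molecules of the two sides. For this step the calculation gives a reaction energy of 30.2 kcal/mol at B3LYP-D3(BJ)/def2-SVP and of 23.9 kcal/mol at B3LYP-D3(BJ)/def2-TZVP; that is a shift of -6.3 kcal/mol. In this class, with 350 steps counted, the median shift is -6.6 kcal/mol, with eight of ten between -7.7 kcal/mol and -6.1 kcal/mol; this step is among those counted and lies inside that span. For a further step of this class, take 6.6 kcal/mol off its reaction energy at B3LYP-D3(BJ)/def2-SVP to estimate the one at B3LYP-D3(BJ)/def2-TZVP; the margin is 1.1 kcal/mol (how far the span above reaches from its median); the margin is on the shift between the two levels alone, not on how accurate either level is. This step by the rule: 30.2 kcal/mol less 6.6 kcal/mol comes to 23.6 kcal/mol, against 23.9 kcal/mol at B3LYP-D3(BJ)/def2-TZVP, 0.3 kcal/mol away, inside the margin.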